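`C[CH2:9][S:5][S@@:6](c1c(F)c(F)c(F)c(F)c1F)=[O:7]>>C[CH:9]=[S:5].Fc1c(F)c(F)c([S:6][OH:7])c(F)c1F`

`C[CH2:9][S:5][S@:6](c1cccc(C(F)(F)F)c1)=[O:7]>>C[CH:9]=[S:5].FC(F)(F)c1cccc([S:6][OH:7])c1`

The two reactions drawn here belong to one class: read from left to right, each is a syn elimination of a thiosulfinate over five centres, giving a thiocarbonyl compound and a sulfenic acid.

The pentafluorophenyl member and the 3-(trifluoromethyl)phenyl member share the same five reacting atoms: C9, S5, S6, O7 and H9. Each reactant is a thiosulfinate. An ethyl group is bonded through its methylene carbon, C9, to S5; S5 is bonded to S6; and S6 carries O7 and an aryl ring. H9 starts on C9. In the one step drawn, the H9-C9 bond breaks, the H9-O7 bond forms and the S5-S6 bond breaks, while C9-S5 rises to a double bond and S6-O7 drops to a single bond.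

The one group that differs is the aryl ring on S6, an atom that loses a bond in the step. No ring atom is among the five reacting atoms. In the pentafluorophenyl member, fluorine occupies all five free ring positions, including the two flanking the ring carbon bonded to S6. In the 3-(trifluoromethyl)phenyl member, the ring has a single substituent, a trifluoromethyl group meta to that ring carbon, and hydrogen occupies the other four free positions.

Both members give the same thiocarbonyl compound, `C[CH:9]=[S:5]`, made up of the methyl group, C9 and S5. The second product is a sulfenic acid: S6 keeps its aryl ring and stays bonded to O7, which now bears the former H9.

The kind of energy and the level stay the same throughout: electronic energy, at B3LYP-D3(BJ)/def2-SVP; both media use one set of geometries, optimised in the gas phase; gaps of 1.0 kcal/mol or less are left uncalled; a barrier means, for both members, the height above the reactant at its lowest located minimum.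

The pentafluorophenyl member comes to a barrier of 15.5 kcal/mol in the gas phase, the 3-(trifluoromethyl)phenyl member to one of 16.9 kcal/mol; the gap is 1.4 kcal/mol, and the lower barrier is the pentafluorophenyl member's.

The pentafluorophenyl member's barrier stands at 16.1 kcal/mol and the 3-(trifluoromethyl)phenyl member's at 17.3 kcal/mol in a conductor-like polarizable continuum model of toluene; the pentafluorophenyl member's is the lower by 1.2 kcal/mol.

Going from the gas phase to the conductor-like model of toluene, the barrier of the pentafluorophenyl member moves by +0.6 kcal/mol, that of the 3-(trifluoromethyl)phenyl member by +0.4 kcal/mol; the 3-(trifluoromethyl)phenyl member's barrier less the pentafluorophenyl member's makes a gap of +1.4 kcal/mol before the change and of +1.2 kcal/mol after, a move of 0.2 kcal/mol.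

Taking the counted pairs of the class together, 87 pairs of 71 reactions, barriers move by 0.5 kcal/mol in the median, gaps by 0.2 kcal/mol, each taken without its sign; in eight of ten pairs the gap moves by 0.3 kcal/mol at most; 39 of the pairs have a gap that is called in the gas phase: in the conductor-like model of toluene the order is kept in 35 of these, turned round in none and too close to call in 4; this pair is among those counted.

Turning to a further pair of the class, the gap in the conductor-like model of toluene is usually found within 0.3 kcal/mol of the gap in the gas phase; a single barrier is another matter: its median move, 0.5 kcal/mol, is at least twice the gap's, 0.2 kcal/mol; these numbers are on the change of medium alone, not on how true the continuum model is.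

This pair's gap moves by 0.2 kcal/mol, within the allowance of 0.3 kcal/mol; the order of the two holds, with the pentafluorophenyl member the lower in the gas phase as in the conductor-like model of toluene.

How often such an estimate holds was counted on some computed cases of the class; for further cases it may hold less often.

Oxidised sulfur needs a larger basis than def2-SVP. Outside that comparison, on the same geometries, the more reliable ωB97M-V/def2-TZVP gives gas-phase barriers of 26.2 kcal/mol for the pentafluorophenyl member and 29.5 kcal/mol for the 3-(trifluoromethyl)phenyl member.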